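What can be read off the drawing before any number is known? The reactant is `C/C(CO)=N\C(=O)C#N`, with labels `C/[C:6](=[N:5]\C(=O)C#N)[CH2:8][OH:7]`. C6 carries a methyl group and is doubly bonded to N5. N5 carries an acyl group that ends in a cyano group. Next to C6 sits C8, a methylene carbon that holds the hydroxyl oxygen O7, and O7 holds H7. The product is `CC(C=O)NC(=O)C#N`, with labels `C[CH:6]([NH:5]C(=O)C#N)[CH:8]=[O:7]`. Comparing the two drawings gives the list of changes. C8-H8 breaks and C6-H8 forms, so one hydrogen goes from carbon to the neighbouring carbon. O7-H7 breaks and N5-H7 forms, so the other hydrogen goes from oxygen to nitrogen. C8-O7 rises to a double bond, and C6-N5 drops to a single bond. The reacting atoms form a ring of six atoms at the transition state.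

What would one expect from the structures alone? The forecaster reasoned that the move of H7 from oxygen to nitrogen should be the electronically easy motion. It thought that the shift of H8 between adjacent carbons would be the expensive motion. The forecaster argued that the two motions should help each other, and it reasoned that an oxygen losing its hydrogen would push H8 off C8 more willingly. It therefore expected N5-H7 to change before C8-H8, and it expected a path in two stages through one barrier. The forecaster judged that the amide-like product should make the step release energy, so the transition state would sit centrally. The forecaster thought that a constrained shift of hydrogen between carbons would be costly in the gas phase, and its guessed barrier was set on that reasoning.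

To test any of this, two conventions have to be fixed. On the energies: what follows is electronic energy at B3LYP-D3(BJ)/def2-SVP in the gas phase wherever nothing else is named, with each barrier counted from the minimum at the reactant end of the path. On the bonds: by bond order is meant the Wiberg bond order in the IAO basis.

Where on the path is the top, and where do the two hydrogens stand there? The transition state comes at 47% of the stretch of the path in which the bonds change. Looking at H8 between its two carbons and at H7 between oxygen and nitrogen, the calculation finds that at 47% of the stretch of the path in which the bonds change the electronic energy at B3LYP-D3(BJ)/def2-SVP in the gas phase is 37.3 kcal/mol above the minimum at the reactant end of the path, with C6-H8 at 1.33 Å (bond order 0.48), N5-H7 at 1.65 Å (0.21), C8-H8 at 1.48 Å (0.35), O7-H7 at 1.05 Å (0.64).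

Which of the four bonds to hydrogen moves when? For the carbon side, C8-H8 reaches half of its change at 40% of the stretch of the path in which the bonds change, and C6-H8 reaches half of its change at 46% of that stretch. For the other hydrogen, O7-H7 reaches half of its change at 70% of that stretch, and N5-H7 reaches half of its change at 71% of that stretch. As to the sequence, the blind forecast that N5-H7 would change before C8-H8 along the path does not hold: along the path N5-H7 lags behind C8-H8. Along the path O7-H7 and N5-H7 change together. The blind forecast that the path would run in two stages does not hold: along the path the bonds change in one stage. On the place of the saddle point, the forecast that the transition state would be central does not hold: judged by how far the bond changes have come, the transition state is early.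

What remains to be done near the product end? The thing to look at is whether H7 has arrived at N5 and what is left of the old bonds: at 97% of the stretch of the path in which the bonds change the electronic energy at B3LYP-D3(BJ)/def2-SVP in the gas phase is 1.5 kcal/mol below the minimum at the reactant end of the path, with C6-H8 at 1.13 Å (bond order 0.85), N5-H7 at 1.03 Å (0.80), C8-H8 at 1.91 Å (0.03), O7-H7 at 1.74 Å (0.08).

How high is the climb? The path's own top corresponds to a barrier of 37.3 kcal/mol in electronic energy above the minimum at the reactant end of the path at B3LYP-D3(BJ)/def2-SVP in the gas phase. A single-point energy on the same geometries yields a barrier of 39.8 kcal/mol in electronic energy above the minimum at the reactant end of the path at ωB97M-V/def2-TZVP//B3LYP-D3(BJ)/def2-SVP in the gas phase. Concerning the height, the blind forecast of 38.0 kcal/mol for the barrier in electronic energy above the minimum at the reactant end of the path at B3LYP-D3(BJ)/def2-SVP in the gas phase lies 0.7 kcal/mol over the calculated value and counts as a hit.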